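`C1C[CH2:9][N:3]1[CH:8]=[O:2]`

Student: What happens to the formyl group and the small ring in this step, and what do I take from its barrier?

Tutor: The ring of atoms in which the bonds change is the four-atom ring of O2, C8, N3 and C9 at the saddle point of `C1C[CH2:9][N:3]1[CH:8]=[O:2]>>C1C[CH2:9][O:2][CH:8]=[N:3]1`. The steps classed with this one are steps that start from one molecule, taken from two public data sets and computed anew; they share one pattern of bonds with it: a carbon-oxygen bond forms, a carbon-nitrogen bond breaks, a carbon-nitrogen single bond becomes a double bond and a carbon-oxygen double bond becomes a single bond. In the steps of one class the same bonds change and the same ones share an atom; the members have at most 10 non-hydrogen atoms.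

The reactant is a saturated four-membered ring made of N3, C9 and two unlabelled methylene carbons, with a formyl group on N3. N3 bears three carbons and no hydrogen: C9, the ring methylene on its other side, and C8. C8 is the formyl carbon; it bears one hydrogen and is doubly bonded to O2, which has no other neighbour. C9 is a methylene carbon with two hydrogens, bonded to the next ring methylene. Neither structure is drawn with a formal charge.

In this step O2-C9 forms and N3-C9 breaks. C8-N3 rises to a double bond and O2-C8 drops to a single bond. New in the product is a six-membered ring with O2 and C8 as ring members: C9 now bears oxygen, O2 stands between two carbons, C8 bears single-bonded oxygen and double-bonded nitrogen, and N3 has two neighbours.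

Both barriers count from the minimum at the reactant end of the path, at B3LYP-D3(BJ)/def2-SVP, with geometries and harmonic frequencies of that level, as an ideal gas at 298.15 K and 1 atm; in this class one molecule passes through the saddle point. Three terms lead from the electronic barrier to the free energy of activation: zero-point energy, thermal enthalpy, and minus the temperature times the entropy, each as a change. In free energy the barrier of this step reads 71.0 kcal/mol, in electronic energy 71.9 kcal/mol: they differ by the correction, -0.9 kcal/mol. Four in five of 111 counted steps of the class show a correction from -3.1 kcal/mol to -1.1 kcal/mol, median -2.3 kcal/mol; this step's correction lies over that range. To estimate a further step of this class, take 2.3 kcal/mol off its electronic barrier and expect to be within 1.2 kcal/mol, as for at least four in five counted steps. 71.9 kcal/mol less 2.3 kcal/mol leaves 69.6 kcal/mol; computed: 71.0 kcal/mol; the gap, 1.4 kcal/mol, lies outside the margin.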